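`C[C:9](=[CH2:6])[CH2:2][O:1][S@@:8](=O)c1ccoc1`

The ring in which the bonds change has five atoms, O1, C2, C9, C6 and S8, and the 3-furyl member draws them in `C[C:9](=[CH2:6])[CH2:2][O:1][S@@:8](=O)c1ccoc1>>C[C:9]([CH2:6][S:8](=O)(c1ccoc1)=[O:1])=[CH2:2]`. The 4-nitrophenyl member carries the same labels in `C[C:9](=[CH2:6])[CH2:2][O:1][S@:8](=O)c1ccc([N+](=O)[O-])cc1>>C[C:9]([CH2:6][S:8](=O)(c1ccc([N+](=O)[O-])cc1)=[O:1])=[CH2:2]`. In each reaction C6-S8 forms and C2-O1 breaks, while O1-S8 and C9-C2 each rise to a double bond and C6-C9 drops to a single bond. The two reactions differ in one place, the group on S8: a 3-furyl group in one, a 4-nitrophenyl group in the other. S8 is itself a reacting atom, and it gains the bond to C6, so the change stands directly on an atom that gains a bond. What does a change at this position do to the barrier? And does anything of it appear at the transition state, at S8 or next to it in the ring at O1?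

Unless something else is named, barriers are counted from the reactant at its lowest located minimum and given in electronic energy, in the gas phase, at ωB97M-V/def2-TZVP//B3LYP-D3(BJ)/def2-SVP. In the calculation, going from the 4-nitrophenyl member to the 3-furyl member raises the barrier in electronic energy above the reactant at its lowest located minimum at ωB97M-V/def2-TZVP//B3LYP-D3(BJ)/def2-SVP in the gas phase by 1.8 kcal/mol, from 37.5 kcal/mol to 39.3 kcal/mol.

By bond order is meant the Wiberg bond order in the IAO basis, by charge the IAO charge, at B3LYP-D3(BJ)/def2-SVP. The bond to ask about next is C6-S8, which forms at the atom carrying the group. Has it come further than C2-O1, which breaks at O1? Taken one member at a time, at the transition state of the 3-furyl member, C6-S8 is less advanced than C2-O1, and at the transition state of the 4-nitrophenyl member, C2-O1 is further along than C6-S8.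

Where on the path do the two saddle points stand? For this pair, the transition state is central in both members. The next comparison runs across the reacting atoms, and the two members are about the same in the mean share of their change in bond order that the two forming and breaking bonds have made, the charge on C6, the charge on C2, the charge on O1, the charge on S8 and the synchronicity, all at the transition state.

Where does each step end? For the end of the path, the calculation gives a reaction energy for the 3-furyl member of -11.2 kcal/mol in electronic energy between the reactant and the product, each at its lowest located minimum at ωB97M-V/def2-TZVP//B3LYP-D3(BJ)/def2-SVP in the gas phase. The other reaction shows a reaction energy for the 4-nitrophenyl member of -10.2 kcal/mol in electronic energy between the reactant and the product, each at its lowest located minimum at ωB97M-V/def2-TZVP//B3LYP-D3(BJ)/def2-SVP in the gas phase.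

A second pair of barriers closes the comparison: the barrier in electronic energy above the reactant at its lowest located minimum at B3LYP-D3(BJ)/def2-SVP in the gas phase for the 4-nitrophenyl member, 36.0 kcal/mol, is lower than that for the 3-furyl member, 37.8 kcal/mol.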